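The bonds that have to be made and broken are read from the drawn reaction, `N#Cc1cccc([C:7](=[O:5])[N-:6][N+:9]#[C:1]c2ccccc2)c1>>N#Cc1cccc(-[c:7]2[o:5][c:1](-c3ccccc3)[n:9][n:6]2)c1`. C1-O5 is the one new bond, and no bond of the chain is lost outright. The other three changes are changes of order: C7-O5 drops to a single bond, C1-N9 drops to a double bond, and N6-C7 rises to a double bond.

The starting structure is an open chain of five atoms: O5 is double-bonded to C7, C7 is single-bonded to N6, N6 is single-bonded to N9, and N9 is triple-bonded to C1. C7 carries the benzene ring with the cyano group, which stands meta to C7 on that ring, and C1 carries the plain phenyl group. N6 bears a formal negative charge and N9 a formal positive one, while O5 and C1 are the two ends of the chain. The drawn product carries no formal charge. It holds a five-membered ring of two carbons, two nitrogens and one oxygen. Walking round that ring from O5, one meets C1, N9, N6 and C7, and C7 closes back to O5. The bond between the two nitrogens is single on both sides of the arrow. C1 goes from two neighbours to three: N9, the phenyl carbon and O5. O5 goes from one neighbour to two, C7 and C1. C7 keeps its three neighbours, and N6 and N9 keep two each. The cyano group and both benzene rings keep their bonds throughout.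

Each number in a solvent rests on single points at the gas-phase geometries, in electronic energy at B3LYP-D3(BJ)/def2-SVP, and is set against the gas phase; the barrier is counted from the minimum at the reactant end of the path; up to 0.5 kcal/mol counts as about the same. The calculation gives this step a barrier of 6.7 kcal/mol in the gas phase. In the conductor-like model acetonitrile raises the barrier by 1.8 kcal/mol and toluene raises it by 0.9 kcal/mol. In SMD acetonitrile raises the barrier by 1.9 kcal/mol and toluene raises it by 1.6 kcal/mol. The two continuum models part most for toluene: SMD gives a barrier 0.7 kcal/mol higher than the conductor-like model. Charges are IAO charges. The labelled atoms are the carbonyl carbon C7 and its oxygen O5, the two chain nitrogens N6 and N9, and the phenyl-bearing carbon C1; at them C1-O5 forms, C7-O5 drops to a single bond, N6-C7 rises to a double bond and C1-N9 drops to a double bond. The labelled atoms bear about as much charge, whatever its sign, at the transition state as at the reactant end of the path. Take 100 steps computed alike whose labelled atoms bear about as much charge, signs aside, at the transition state: acetonitrile in the conductor-like model lowers the barrier in 46 of them, leaves it about the same in 36 and raises it in 18; this step is among the 18 with the higher barrier; in SMD acetonitrile raises this step's barrier.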